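`CC(C)O[C@@H:3]1[C:9](C)=[CH:7][S:4]1>>CC(C)O/[CH:3]=[C:9](\C)[CH:7]=[S:4]`

`COC(OC)[C@H:3]1[S:4][CH:7]=[C:9]1C>>COC(OC)/[CH:3]=[C:9](\C)[CH:7]=[S:4]`

Read from left to right, both reactions drawn here are of one class: each is a four-electron ring opening of a 2H-thiete.

What stays the same in the isopropoxy member and the dimethoxymethyl member is the ring and every change of bonding in it. Each reactant is a four-membered ring of one sulfur atom and three carbon atoms, with one carbon-carbon double bond in the ring. S4 is bonded to C3 and to C7; C7 carries a hydrogen and is double-bonded to C9; C9 carries a methyl group and is bonded to C3, which closes the ring. C3 is the one saturated ring carbon and bears a hydrogen and the varied group. In both reactions no bond forms between separate atoms, and one bond breaks: S4-C3. C9-C3 rises to a double bond, S4-C7 rises to a double bond, and C7-C9 drops to a single bond. The one group changed is the substituent on C3: the isopropoxy member has an isopropoxy group there, bound through its oxygen, and the dimethoxymethyl member a dimethoxymethyl group, bound through the carbon that carries its two methoxy groups. This group stands directly on an atom of the bond that breaks. Each product is an open chain: S4 is double-bonded to C7 at one end, C7 is attached to C9, which carries the methyl group, and C9 is double-bonded to C3, which bears the varied group and a hydrogen.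

The level and the medium stay the same throughout: B3LYP-D3(BJ)/def2-SVP, in the gas phase; both kinds of energy are computed on one set of geometries, optimised at B3LYP-D3(BJ)/def2-SVP, with the harmonic frequencies from there; the zero of both barriers is the reactant at its lowest located minimum; two barriers that lie 1.0 kcal/mol or less apart count as too close to call; the zero-point-corrected energy is the electronic energy plus the zero-point energy of the harmonic vibrations. The isopropoxy member comes to a barrier of 8.8 kcal/mol in electronic energy, the dimethoxymethyl member to one of 23.6 kcal/mol, a gap of 14.8 kcal/mol with the isopropoxy member as the lower. In the zero-point-corrected energy the calculation gives 8.2 kcal/mol for the isopropoxy member and 22.5 kcal/mol for the dimethoxymethyl member, a gap of 14.3 kcal/mol with the isopropoxy member as the lower. Going from electronic energy to the zero-point-corrected energy, the barrier of the isopropoxy member moves by -0.6 kcal/mol, that of the dimethoxymethyl member by -1.1 kcal/mol; with its sign, as the dimethoxymethyl member's barrier less the isopropoxy member's, the gap reads +14.8 kcal/mol and then +14.3 kcal/mol: a move of 0.5 kcal/mol. With 114 pairs of 91 reactions of this class counted, 1.1 kcal/mol is the median size of a barrier's move and 0.1 kcal/mol that of a gap's; eight of ten gaps move by 0.4 kcal/mol or less; counted over the 72 pairs whose gap is called in electronic energy: the same order in the zero-point-corrected energy in 71, the other order in none, too close to call in 1; the count takes in this pair too. When a further pair of the class is taken up, the gap in the zero-point-corrected energy is usually found within 0.4 kcal/mol of the gap in electronic energy; a barrier by itself moves by 1.1 kcal/mol in the median, at least twice as far as a gap (0.1 kcal/mol); these numbers are on the change of the kind of energy alone, not on how true the harmonic treatment is. The gap of this pair moves by 0.5 kcal/mol, which lies beyond the 0.4 kcal/mol that covers eight cases of ten; the order of the two holds, with the isopropoxy member the lower in electronic energy as in the zero-point-corrected energy.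

How often such an estimate holds was counted on some computed cases of the class; for further cases it may hold less often.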